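Which bonds change in the ring closure `C/[CH:5]=[CH:3]/CCC/[CH:2]=[CH:8]/[C:1](C(F)(F)F)=[CH2:6]>>C[C@@H:5]1[CH2:6][C:1](C(F)(F)F)=[CH:8][C@@H:2]2CCC[C@H:3]21`, and how high is its barrier?

C1 bears the trifluoromethyl group and the methylene end C6, and a single bond joins it to C8. C8 and C2 each carry one hydrogen and share a double bond. From C2 a chain of three methylene groups runs to C3. C3 is doubly bonded to C5, and C5 carries the methyl group. Read along the carbon chain, C2, C8, C1 and C6 make up a diene, with the trifluoromethyl group on the inner carbon C1. C5 and C3 hold the third double bond of the molecule, the dienophile, and the tether ties it to the diene at C2.

This is an intramolecular Diels-Alder reaction. The ends of the diene are C2 and C6, and the ends of the dienophile are C3 and C5. The methylene end C6 meets the methyl-bearing carbon C5, so C6-C5 forms. The two carbons at the ends of the tether meet, so C2-C3 forms. Two bonds form and none breaks, and the three double bonds of the reactant give way to one in the product, between C1 and C8.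

The reactant holds no ring, and the product holds two. The six-membered ring runs through C5, C6, C1, C8, C2 and C3, and it is fused at C2 and C3 to a five-membered ring that contains the three methylene groups. C6 is a methylene end in the reactant and a ring methylene in the product. C5, C2 and C3 are stereocentres in the product. The saddle point of this calculation has the trans shape.

No structure was relaxed in a solvent: each number there rests on single points at the gas-phase geometries and is set against the gas phase; energies are electronic, at B3LYP-D3(BJ)/def2-SVP, the barrier counted from the minimum at the reactant end of the path; 0.5 kcal/mol or less counts as about the same. For this ring closure the calculation gives a barrier of 20.7 kcal/mol in the gas phase. In the conductor-like model acetonitrile lowers the barrier by 0.5 kcal/mol and toluene lowers it by 0.2 kcal/mol: both count as about the same as in the gas phase. C1 keeps its trifluoromethyl group in the product, and C5 keeps its methyl group. In SMD acetonitrile lowers the barrier by 0.7 kcal/mol and toluene lowers it by 0.2 kcal/mol: the second counts as about the same as in the gas phase. The conductor-like model and SMD lie within 0.5 kcal/mol of each other in the barrier, for each solvent. Charges are IAO charges. The labelled atoms are the diene carbons C2, C8, C1 and C6 and the dienophile carbons C5 and C3 as drawn: C6-C5 and C2-C3 form, C1-C8 rises to a double bond, and C6-C1, C8-C2 and C5-C3 each drop to a single bond. At the transition state the labelled atoms bear about as much charge, signs aside, as at the reactant end of the path. Of every 100 steps computed alike whose labelled atoms bear about as much charge, signs aside, at the transition state, acetonitrile in the conductor-like model lowers the barrier in 46, leaves it about the same in 36 and raises it in 18: this step is one of the 36 with about the same barrier; in SMD acetonitrile lowers this step's barrier.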